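In the step `C/[N:5]=[C:8](\N)N[NH:1][C:2](=O)O>>C[N:5]([C:2](=O)O)[C:8]1(N)N[NH:1]1`, the methyl group sits on N5, the carboxyl group sits on N1 through its carbon C2, and an amino group sits on C8. Steps of two public data sets, computed anew, with the same pattern of forming, breaking and order-changing bonds between the same elements make up its class. The reactant is a guanidine derivative: C8 is bonded to three nitrogen atoms, namely N5 through the double bond, the nitrogen of the amino group, and an unlabelled nitrogen that bears one hydrogen. This unlabelled nitrogen is also bonded to N1, so a nitrogen-nitrogen single bond links the guanidine unit to the carbamic acid unit. N1 bears one hydrogen, and its third bond runs to C2. C2 carries one doubly bonded oxygen and one hydroxyl group. The atoms N5, C8, the unlabelled nitrogen, N1 and C2 make up an open chain, with N5 and C2 at its two ends. N1 and C8 are both bonded to the unlabelled nitrogen. Two bonds form in the step and one breaks, and a fourth bond changes its order. N1-C8 forms. C2-N5 forms. N1-C2 breaks. C8-N5 drops to a single bond. The reacting atoms N1, C2, N5 and C8 form a ring of four atoms at the saddle point. The unlabelled nitrogen stands on none of the bonds that change. The product is a diaziridine, with a new three-membered ring of C8, N1 and the unlabelled nitrogen. C8 now bears the amino group and N5, and N5 now bears the methyl group and the carboxyl group. Counted from the minimum at the reactant end of the path: electronic energies, gas phase, geometries from B3LYP-D3(BJ)/def2-SVP throughout. 65.8 kcal/mol at M06-2X/def2-TZVP, 63.9 kcal/mol at ωB97M-V/def2-TZVP: this step's barrier moves by -1.9 kcal/mol between the two. The class's own record, 101 steps computed alike: a median move of -0.8 kcal/mol, eight of ten from -1.9 kcal/mol to +0.4 kcal/mol: this step lies at the lower edge of that span. In eight of ten or more of these steps the class's median, added to the barrier at M06-2X/def2-TZVP, gave the barrier at ωB97M-V/def2-TZVP to within 1.2 kcal/mol: on a next step of the class computed alike allow for that much. This step's own sum, 65.0 kcal/mol, misses its barrier at ωB97M-V/def2-TZVP by 1.1 kcal/mol: within the allowance; taken as it is, the barrier at M06-2X/def2-TZVP misses that at ωB97M-V/def2-TZVP by 1.9 kcal/mol; this step is itself among the 101 steps counted.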